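`CC(C)(C)[S@:5](=O)[O:8][CH2:1][C:3](C=O)=[CH2:4]`

Two bonds carry this step: C4-S5 has to form and C1-O8 has to break. I write the step down as drawn: `CC(C)(C)[S@:5](=O)[O:8][CH2:1][C:3](C=O)=[CH2:4]>>CC(C)(C)[S:5](=O)([CH2:4][C:3](C=O)=[CH2:1])=[O:8]`. As drawn, from left to right, this step is a [2,3] rearrangement of an allyl sulfinate to an allyl sulfone.

I read the left side. S5 carries a tert-butyl group and an oxygen drawn double. It is also joined through O8 to C1. C1 is a methylene carbon bonded to C3. C3 holds a formyl group and is double-bonded to C4, a methylene end. S5 and C4 share no bond on this side.

Now the right side. S5 is bonded to C4 and to the tert-butyl group, and it holds two oxygens, both drawn double. One of them is O8. C1 no longer holds O8, and it is a methylene end now. The formyl group stays on C3. Both sides have the same atoms, so this is one molecule rearranging, and no partner comes in.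

C1 and C4 trade roles. C1 carries the oxygen on the left and the double bond on the right. C4 carries the double bond on the left and the sulfur on the right. The drawing moves other bonds around the two I began with. C3-C1 rises to a double bond. C4-C3 drops to a single bond. O8-S5 rises to a double bond. At the transition state the reacting atoms form a ring of five atoms.

Now I put the step on an energy scale. Unless something else is named, barriers are counted from the minimum at the reactant end of the path and given in electronic energy, in the gas phase, at B3LYP-D3(BJ)/def2-SVP. Charges are IAO charges and bond orders are Wiberg bond orders in the IAO basis.

The atoms I follow along the path are C4 and S5, and C1 and O8. I look at C4-S5 and C1-O8 on the climb. Once 24% of the stretch of the path in which the bonds change lies behind, the electronic energy at B3LYP-D3(BJ)/def2-SVP in the gas phase has come to 24.9 kcal/mol above the minimum at the reactant end of the path; C4-S5 measures 2.50 Å (bond order 0.16), C1-O8 measures 1.64 Å (0.77).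

Where does the transition state lie? 42% of the stretch of the path in which the bonds change lies before the transition state. How high does it stand? The climb comes out as a barrier of 31.2 kcal/mol at B3LYP-D3(BJ)/def2-SVP in the gas phase, in electronic energy, above the minimum at the reactant end of the path. Right beside it stands a barrier of 30.9 kcal/mol at ωB97M-V/def2-TZVP//B3LYP-D3(BJ)/def2-SVP in the gas phase, in electronic energy, above the minimum at the reactant end of the path.

How far have the two bonds changed there? The two forming and breaking bonds have made 47% of their change in bond order at the transition state, on average: by that measure (under 40% early, over 60% late) it is central; where it lies on the way, in per cent of the stretch, is another measure. Along the path the bonds change in one stage.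

On the other side of the transition state I return to C4-S5 and C1-O8. Once 97% of the stretch of the path in which the bonds change lies behind, the electronic energy at B3LYP-D3(BJ)/def2-SVP in the gas phase has come to 12.5 kcal/mol above the minimum at the reactant end of the path; C4-S5 measures 1.95 Å (bond order 0.68), C1-O8 measures 2.53 Å (0.04).

At 97% of that stretch the path is not yet at its end: the energy there lies 13.0 kcal/mol above the minimum at the product end of the path. The step comes out with a reaction energy of -0.5 kcal/mol at B3LYP-D3(BJ)/def2-SVP in the gas phase, in electronic energy, between the minima at the two ends of the path. A basis as small as def2-SVP describes oxidised sulfur poorly. On the same geometries the more reliable ωB97M-V/def2-TZVP gives this step a reaction energy of -14.5 kcal/mol.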